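Notes to self on `CO[C:5](=[CH2:8])[CH-:6][N+:7](c1cccc(C#N)c1)=[CH2:2]>>CO[C:5]1=[CH:6][N:7](c2cccc(C#N)c2)[CH2:2][CH2:8]1`. The bond that has to be made is C2-C8, joining the methylene end on N7 to the methylene end on C5. No bond has to be broken outright. The rest is a reshuffle in the drawing: C5-C8 drops to a single bond, N7-C2 drops to a single bond, and C6-C5 rises to a double bond.

Reading the two sides: the left one carries formal charges, plus on N7 and minus on C6, with a methoxy group on C5 and an aryl ring bearing a cyano group on N7. The right side carries no formal charges and has a five-membered ring with one nitrogen in it, the methoxy group and the aryl ring staying where they were.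

The step drawn here, read from left to right, is a 1,5-electrocyclisation of a C-vinyl azomethine ylide.

The saddle point and the minima on both sides were optimised at B3LYP-D3(BJ)/def2-SVP, and the other levels here are single points on those structures. How high is the barrier to closing C2-C8? How far does that number differ from level to level? And what does the reaction energy come to at each level?

The setting, unless another is named: electronic energy, B3LYP-D3(BJ)/def2-SVP, the gas phase, with a barrier measured from the reactant at its lowest located minimum.

Shifts go down here before any barrier. For a swap of basis set alone, in electronic energy in the gas phase, the change from B3LYP-D3(BJ)/def2-SVP to B3LYP-D3(BJ)/6-31G(d)//B3LYP-D3(BJ)/def2-SVP lowers the barrier, counted from the reactant at its lowest located minimum, by 1.2 kcal/mol. Next, with functional and basis set both swapped, in electronic energy in the gas phase, the change from B3LYP-D3(BJ)/def2-SVP to M06-2X/def2-TZVP//B3LYP-D3(BJ)/def2-SVP moves the barrier, counted from the reactant at its lowest located minimum, by 0.7 kcal/mol: the two values count as about the same. A second swap of both kinds comes out like this: in electronic energy in the gas phase, the change from B3LYP-D3(BJ)/def2-SVP to PBE0-D3(BJ)/def2-TZVP//B3LYP-D3(BJ)/def2-SVP moves the barrier, counted from the reactant at its lowest located minimum, by 0.6 kcal/mol: the two values count as about the same. Then, for a swap of functional alone, in electronic energy in the gas phase, the change from B3LYP-D3(BJ)/def2-SVP to ωB97X-D/def2-SVP//B3LYP-D3(BJ)/def2-SVP moves the barrier, counted from the reactant at its lowest located minimum, by 0.3 kcal/mol: the two values count as about the same.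

Now the barriers themselves, in that same order of levels, with the level of the optimisation up front.

One set of structures, the saddle point and the minima on both sides as optimised at B3LYP-D3(BJ)/def2-SVP, gives a barrier in electronic energy above the reactant at its lowest located minimum in the gas phase of 10.1 kcal/mol at B3LYP-D3(BJ)/def2-SVP, 8.9 kcal/mol at B3LYP-D3(BJ)/6-31G(d), 10.8 kcal/mol at M06-2X/def2-TZVP, 9.5 kcal/mol at PBE0-D3(BJ)/def2-TZVP and 9.8 kcal/mol at ωB97X-D/def2-SVP.

Now the other end of the path, the neutral ring against the charged open chain, taken level by level in the same order. The optimisation's own level comes to a reaction energy of -44.1 kcal/mol at B3LYP-D3(BJ)/def2-SVP in the gas phase, in electronic energy, between the reactant and the product, each at its lowest located minimum. With the basis set swapped, the entry is a reaction energy of -45.1 kcal/mol at B3LYP-D3(BJ)/6-31G(d)//B3LYP-D3(BJ)/def2-SVP in the gas phase, in electronic energy, between the reactant and the product, each at its lowest located minimum. The next entry is a reaction energy of -46.9 kcal/mol at M06-2X/def2-TZVP//B3LYP-D3(BJ)/def2-SVP in the gas phase, in electronic energy, between the reactant and the product, each at its lowest located minimum. Beside it stands a reaction energy of -47.9 kcal/mol at PBE0-D3(BJ)/def2-TZVP//B3LYP-D3(BJ)/def2-SVP in the gas phase, in electronic energy, between the reactant and the product, each at its lowest located minimum. The notes close on a reaction energy of -51.9 kcal/mol at ωB97X-D/def2-SVP//B3LYP-D3(BJ)/def2-SVP in the gas phase, in electronic energy, between the reactant and the product, each at its lowest located minimum.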